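`C[C:2]1=[C:8](N)[NH:7][C:1]1=O`

A: One bond has to break, N7-C1, and nothing new forms. Written out, the step is `C[C:2]1=[C:8](N)[NH:7][C:1]1=O>>[H]/[N:7]=[C:8](/N)[C:2](C)=[C:1]=O`.

B: Where do those two atoms sit in `CC1=C(N)NC1=O`?

A: The ring has four members: C1, C2, C8 and N7. C1 carries the carbonyl oxygen, C2 a methyl group, C8 the amino group, N7 a hydrogen. Once N7-C1 breaks, the ring is open and the chain of `[H]/N=C(/N)C(C)=C=O` remains.

B: And the bonds beside the break?

A: Read the drawings. C1-C2 rises to a double bond. C8-C2 drops to a single bond. N7-C8 rises to a double bond. At the saddle point the reacting atoms form a ring of four atoms.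

B: Where were the geometries found?

A: The saddle point and the minima on both sides were optimised at B3LYP-D3(BJ)/def2-SVP, and each other level is a single point on those structures.

B: Then two questions stay open. How high is the barrier at each level? How far does the number move between levels?

A: The convention comes in here: what follows is electronic energy at B3LYP-D3(BJ)/def2-SVP in the gas phase wherever nothing else is named, with each barrier counted from the minimum at the reactant end of the path.

B: Take the geometry's own level to begin with.

A: For the ring opening the calculation gives a barrier of 17.0 kcal/mol in electronic energy above the minimum at the reactant end of the path at B3LYP-D3(BJ)/def2-SVP in the gas phase.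

B: Next functional.

A: There the calculation gives a barrier of 20.1 kcal/mol in electronic energy above the minimum at the reactant end of the path at M06-2X/def2-TZVP//B3LYP-D3(BJ)/def2-SVP in the gas phase.

B: And the remaining one?

A: The calculation gives a barrier of 19.2 kcal/mol in electronic energy above the minimum at the reactant end of the path at ωB97M-V/def2-TZVP//B3LYP-D3(BJ)/def2-SVP in the gas phase.

B: What of the energy between the two ends of the path, in the same order?

A: The opening comes out with a reaction energy of -2.8 kcal/mol in electronic energy between the minima at the two ends of the path at B3LYP-D3(BJ)/def2-SVP in the gas phase. The second level has a reaction energy of -3.5 kcal/mol in electronic energy between the minima at the two ends of the path at M06-2X/def2-TZVP//B3LYP-D3(BJ)/def2-SVP in the gas phase. The third has a reaction energy of -2.7 kcal/mol in electronic energy between the minima at the two ends of the path at ωB97M-V/def2-TZVP//B3LYP-D3(BJ)/def2-SVP in the gas phase.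

B: Now the shifts against the geometry's own level.

A: According to the calculation, going from B3LYP-D3(BJ)/def2-SVP to M06-2X/def2-TZVP//B3LYP-D3(BJ)/def2-SVP, in electronic energy in the gas phase, raises the barrier, counted from the minimum at the reactant end of the path, by 3.1 kcal/mol.

B: And the other?

A: Likewise, going from B3LYP-D3(BJ)/def2-SVP to ωB97M-V/def2-TZVP//B3LYP-D3(BJ)/def2-SVP, in electronic energy in the gas phase, raises the barrier, counted from the minimum at the reactant end of the path, by 2.2 kcal/mol.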